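Start with the groups on and next to the reacting atoms, as you can read them in the drawing: `CC(=O)[N-:8][N+:1](C)=[CH2:7].C[C:2]#[CH:9]>>CC(=O)[N:8]1[N:1](C)[CH2:7][C:2](C)=[CH:9]1`. As drawn, from left to right, this step is a 1,3-dipolar cycloaddition of an azomethine imine to an alkyne. What sits where in the left-hand molecule, `[CH2:7]=[N+:1](C)[N-:8]C(C)=O`? N8 carries the formal negative charge and an acetyl group, bonded through its carbonyl carbon. N1, right next to it, carries the formal positive charge and a methyl group. C7 is a methylene end, double-bonded to N1. And the other molecule, `[CH:9]#[C:2]C`? That is propyne: C2 bears a methyl group, C9 is the terminal carbon with its one hydrogen, and the two share a triple bond. Which bonds must change? Two bonds form: C7-C2 forms between the methylene end and the methyl-bearing alkyne carbon, and N8-C9 forms between the nitrogen with the acetyl group and the terminal alkyne carbon. C7-N1 drops to a single bond. C2-C9, a triple bond in propyne, is a double bond in the product. What do you get? The product, `CC(=O)N1C=C(C)CN1C`, is a five-membered ring with no formal charge on either nitrogen. Barriers are told in electronic energy, at B3LYP-D3(BJ)/def2-SVP; every barrier is taken from the separated molecules; the structures are the gas-phase ones throughout, and a solvent model is laid on them in single-point calculations. In the gas phase this step's barrier is 8.7 kcal/mol; in a conductor-like polarizable continuum model of toluene it is 10.0 kcal/mol: the change of medium shifts the barrier by +1.3 kcal/mol. Looking at all 187 counted steps of this class, a median shift of +1.7 kcal/mol is found, and a span of +1.0 kcal/mol to +3.0 kcal/mol for eight of ten; this step is one of the counted; it lies within that span. If a further step of this class is in question, add 1.7 kcal/mol to the value in the gas phase, and the result estimates that step's barrier in the conductor-like model of toluene; that estimate has a margin of 1.3 kcal/mol, the farthest that the span runs from its median; such a margin leaves the continuum model's own error aside; the margin of this class is larger than half of its median shift (1.3 kcal/mol against 1.7 kcal/mol): in eight of ten counted steps the barrier shifts the same way, by +1.0 kcal/mol at one end and +3.0 kcal/mol at the other. Carried out on this step, the rule gives 8.7 kcal/mol plus 1.7 kcal/mol, that is 10.4 kcal/mol; computed in the conductor-like model of toluene, the barrier is 10.0 kcal/mol, and that leaves 0.4 kcal/mol, inside the margin; had nothing been added, 1.3 kcal/mol would lie between the two.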